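What does the transition state of this step look like, and what does it cost: `C[C:2](=[CH2:6])[C:4](F)=[CH2:1].COCC[CH:7]=[O:9]>>COCC[C@H:7]1[CH2:1][C:4](F)=[C:2](C)[CH2:6][O:9]1`? On seeing the structures the forecaster thought that the aldehyde would be reluctant to react, since its carbonyl carbon should be only moderately electrophilic with no Lewis acid present.

As drawn, from left to right, this step is a hetero-Diels-Alder reaction of a diene with a heterodienophile. Here partner A is `[CH2:6]=[C:2](C)[C:4](=[CH2:1])F`, which bears C1, C2, C4 and C6, and partner B is `COCC[CH:7]=[O:9]`, which bears C7 and O9. C1 is the methylene end next to C4, and C4 carries the fluorine. C6 is the methylene end next to C2, and C2 carries the methyl group. C7 is the carbonyl carbon at the end of the methoxyethyl chain, and O9 is its oxygen. Two bonds form, C1-C7 and C6-O9, and they close a ring of six atoms. In that ring C4-C2 rises to a double bond, C1-C4 and C2-C6 drop to single bonds, and C7-O9 drops to a single bond.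

The forecaster argued that the methyl group on C2 would strengthen the donor character of the diene. It reasoned that the lone pairs of the fluorine on C4 would feed into the diene and enlarge the coefficient on C1, so C1 should be the nucleophilic end. The forecaster expected that end to pair with the electrophilic carbon C7. It concluded that C1-C7 should be the shorter of the two new contacts at the transition state, at a normal length for such a contact, and that C6-O9 should be clearly longer. The forecaster judged that the transition state would be central, because the diene should be only partly flattened toward the ring. The forecaster reasoned that neither partner would be strongly activated, and it expected the barrier to reflect that.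

The geometry of the saddle point comes first. The new carbon-carbon contact appears in the optimised structure with C1-C7 measuring 2.04 Å at the transition state. The forecast of 2.05 Å for C1-C7 proved 0.01 Å too long, which counts as a hit. The carbon-oxygen contact appears with C6-O9 measuring 2.05 Å. The forecast of 2.40 Å for C6-O9 proved 0.35 Å too long. The path ends with C1-C7 measuring 1.53 Å at the product end of the path and C6-O9 measuring 1.41 Å.

How far have the bonds come at that point? The charges are IAO charges and the bond orders are of Wiberg's kind, in the IAO basis, at B3LYP-D3(BJ)/def2-SVP. The bond order of C1-C7 at the transition state, 0.47, is larger than that of C6-O9, 0.34. In terms of progress, C1-C7 has made 48% of its change in bond order at the transition state, and C6-O9 has made 35% of its change in bond order. On average the two forming bonds stand at 41% of their change in bond order. The same structure carries a synchronicity of 0.84 at the transition state. The bonds of the diene stand at a C4-C2 bond order of 1.33 at the transition state, a C1-C4 bond order of 1.38 and a C2-C6 bond order of 1.47, and the carbonyl bond stands at a C7-O9 bond order of 1.43. The blind forecast that the transition state would be central holds: the saddle point is central. The path has a single stage.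

What passes between the two molecules on the way there? In charge, partner A has given up 0.21 e of charge at the transition state, and partner B has taken up 0.21 e of charge at the transition state. The frontier orbitals of the first molecule are the HOMO of partner A at -6.6 eV at B3LYP-D3(BJ)/def2-SVP and the LUMO of partner A at -1.0 eV at B3LYP-D3(BJ)/def2-SVP. Those of the second are the HOMO of partner B at -7.0 eV at B3LYP-D3(BJ)/def2-SVP and the LUMO of partner B at -0.7 eV at B3LYP-D3(BJ)/def2-SVP. Across the two molecules, the gap from the HOMO of partner A to the LUMO of partner B at B3LYP-D3(BJ)/def2-SVP, 5.9 eV, and the gap from the HOMO of partner B to the LUMO of partner A at B3LYP-D3(BJ)/def2-SVP, 6.0 eV, are about the same.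

That leaves the energy. Unless something else is named, an energy here is an electronic energy at ωB97M-V/def2-TZVP on geometries from B3LYP-D3(BJ)/def2-SVP in the gas phase and a barrier is counted from the separated molecules. The cost of deforming the two molecules comes in first: the electronic distortion energy of partner B at B3LYP-D3(BJ)/def2-SVP in the gas phase, 15.4 kcal/mol, is smaller than that of partner A, 25.7 kcal/mol. The 25.7 kcal/mol of electronic energy to distort partner A, the 15.4 kcal/mol of electronic energy to distort partner B and the electronic interaction energy of -19.6 kcal/mol between them add up to the barrier of 21.5 kcal/mol in electronic energy above the separated molecules at B3LYP-D3(BJ)/def2-SVP in the gas phase. For the step as a whole the calculation arrives at a -28.9 kcal/mol reaction energy at ωB97M-V/def2-TZVP//B3LYP-D3(BJ)/def2-SVP in the gas phase, in electronic energy, between the separate, relaxed molecules of the two sides. For the climb to the saddle point it arrives at a 26.8 kcal/mol barrier at ωB97M-V/def2-TZVP//B3LYP-D3(BJ)/def2-SVP in the gas phase, in electronic energy, above the separated molecules. The blind forecast of 27.0 kcal/mol for the barrier in electronic energy above the separated molecules at ωB97M-V/def2-TZVP//B3LYP-D3(BJ)/def2-SVP in the gas phase proved 0.2 kcal/mol too high, which counts as a hit.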